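A forecaster could see the structures, the bonds that change, the level, the medium and the question asked, and it could see no computed number of any kind. The reaction as drawn is `S1[C@](C)(C(=O)N=C1N[C@@H]1[C@@H]2C[C@H](C1)CC2)[C@@H](C)[C:5](=O)[O-:7].[CH3:1][Br:9]>>O=C1[C@](C)([C@@H](C)[C:5]([O:7][CH3:1])=O)SC(=N1)N[C@H]1C[C@@H]2CC[C@H]1C2.[Br-:9]`. The step is a halide displacement at carbon by a carboxylate. Read off the structures, the substrate bears a formal negative charge on O7 of its carboxylate group, whose carbon C5 stands on a methyl-bearing carbon next to a quaternary ring carbon. That ring has five members, among them one sulfur, one nitrogen and one ring carbonyl carbon, and an amino group on the ring carries a bicyclic hydrocarbon group. In the bromomethane, C1 bears three hydrogens and Br9. O7-C1 forms and C1-Br9 breaks, which gives a methyl ester and bromide.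

From these structures the forecaster reasoned that an open methyl carbon and a good leaving group should favour a low barrier. The forecaster judged the carboxylate a weak nucleophile because its charge would be shared over two oxygens and would have to gather on O7. The forecaster expected any internal stabilisation of the carboxylate to be partly lost at the saddle point, and it expected this loss to raise the barrier. The forecaster concluded that the barrier should exceed that of a compact anion with a localised charge. The forecaster expected C1-Br9 to be clearly stretched beyond its normal length at the saddle point, and it expected O7-C1 to stay well beyond the length of a finished ester bond.

Both geometries and energies were obtained with OrbMol v2, which is a neural network potential. The scale is gas-phase electronic energy, from the two partners' complex, except where stated. For this step the calculation finds a barrier of 12.9 kcal/mol; the blind guess of 15.0 kcal/mol for the barrier ended up 2.1 kcal/mol too high. In the reactant the optimised structure places C1-Br9 at 1.96 Å at the path's reactant end, and the product has O7-C1 measuring 1.43 Å at the product end of the path. Next comes the saddle point. GFN2-xTB gave the Wiberg bond orders and the charges. The computed geometry has O7-C1-Br9 at 177° at the saddle point. Its bonds carry an O7-C1 bond order of 0.29 at the saddle, a C1-Br9 bond order of 0.59 and a C5-O7 bond order of 1.34. For the carbon-bromine bond, the calculation finds a C1-Br9 separation of 2.38 Å at the transition state; the guess of 2.27 Å for C1-Br9 ended up 0.11 Å too short. The carbon-oxygen contact on the opposite side of the methyl carbon comes out with O7-C1 at 2.04 Å at the saddle point, and the forecast of 2.02 Å for O7-C1 lay 0.02 Å too short. The path started from one starting conformer. The potential imitates ωB97M-V with def2-TZVPD.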